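The difluoromethyl member: `[CH2:3]=[N+:2]=[N-:8].FC(F)[C:7]#[CH:9]>>FC(F)[C:7]1=[CH:9][N:8]=[N:2][CH2:3]1`

The oxazol-2-yl member: `[CH2:3]=[N+:2]=[N-:8].c1coc([C:7]#[CH:9])n1>>c1coc([C:7]2=[CH:9][N:8]=[N:2][CH2:3]2)n1`

Read from left to right, both reactions drawn here are of one class: each is a 1,3-dipolar cycloaddition of a diazo compound to an alkyne.

Same in both: diazomethane is one partner, a chain of three atoms with the methylene carbon C3 double-bonded to N2, which carries the formal positive charge, and N2 double-bonded to the end nitrogen N8, which carries the formal negative charge. The other partner in both is a terminal alkyne, with C9 bearing a hydrogen and C7 bearing the substituent. Two bonds form, C3-C7 and N8-C9, tying the ends of the chain to the two alkyne carbons. No bond breaks as drawn; C3-N2 drops to a single bond and C7-C9 drops to a double bond. The one thing changed is the group on C7, so it sits directly on an atom that gains a bond. In the difluoromethyl member that group is a carbon carrying two fluorines and a hydrogen. In the oxazol-2-yl member it is a five-membered ring of one oxygen, one nitrogen and three carbons, attached through the carbon between oxygen and nitrogen. Each product is a neutral five-membered ring of C3, N2, N8, C9 and C7, with double bonds at N2-N8 and C7-C9, a methylene at C3, and the group still on C7.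

The two barriers have one kind of zero: the separated molecules; each structure is optimised at B3LYP-D3(BJ)/def2-SVP, and the harmonic frequencies are computed on it at the same level; the barriers are told at B3LYP-D3(BJ)/def2-SVP, in the gas phase, all of them; gaps of 1.0 kcal/mol or less are left uncalled; a free energy here means 298.15 K and an ideal gas at 1 atm for every molecule; the free energy, unlike the electronic energy, counts that two separate molecules give up free motion to reach one saddle point.

In electronic energy, the difluoromethyl member has a barrier of 7.1 kcal/mol and the oxazol-2-yl member one of 8.0 kcal/mol; with 0.9 kcal/mol between the two, the barriers are too close to call.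

For the difluoromethyl member the barrier in free energy is 19.6 kcal/mol, for the oxazol-2-yl member it is 20.7 kcal/mol, a gap of 1.1 kcal/mol with the difluoromethyl member as the lower.

Going from electronic energy to free energy, the barrier of the difluoromethyl member moves by +12.5 kcal/mol, that of the oxazol-2-yl member by +12.7 kcal/mol; taken as the oxazol-2-yl member's barrier less the difluoromethyl member's, the gap is +0.9 kcal/mol in electronic energy and +1.1 kcal/mol in free energy, a move of 0.2 kcal/mol.

Across 327 counted pairs of 313 reactions in this class, barriers move by 12.8 kcal/mol in the median, gaps by 0.6 kcal/mol, each taken without its sign; in eight of ten pairs the gap moves by 1.1 kcal/mol at most; the order that is called in electronic energy, in 226 pairs, stands in free energy in 196, is turned round in none and is too close to call in 30; this pair is among those counted.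

Where a further pair of the class comes in, the gap in free energy is usually found within 1.1 kcal/mol of the gap in electronic energy; a barrier by itself moves by 12.8 kcal/mol in the median, at least twice as far as a gap (0.6 kcal/mol); none of these numbers says how accurate the harmonic treatment is.

Here the gap moves by 0.2 kcal/mol and so lies within the 1.1 kcal/mol that eight of ten keep; too close to call in electronic energy, the pair's order is called in free energy: the difluoromethyl member has the lower barrier.

How often such an estimate holds was counted on some computed cases of the class; for further cases it may hold less often.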